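What can be read off the drawing before any number is asked for? The reactant `C[Si:2](C)(C)[CH2:4][C:5](c1ccc(Cl)cc1)=[O:3]` carries a trimethylsilyl group on the methylene carbon C4. C4 is bonded to the carbonyl carbon C5, and C5 bears the oxygen O3 and a para-chlorophenyl ring. In the product `C[Si:2](C)(C)[O:3][C:5](c1ccc(Cl)cc1)=[CH2:4]` the silyl group sits on O3, and C4 is a terminal methylene joined to C5 by a double bond. On the way Si2-O3 forms and Si2-C4 breaks. C4-C5 rises to a double bond, and C5-O3 drops to a single bond.

What would one expect from that alone? The forecaster reasoned that silicon takes on a fifth ligand readily, so that the oxygen lone pair would begin to attack Si2 while the bond to C4 was still largely intact. It therefore expected Si2-O3 to change before Si2-C4. The forecaster pictured a silicon bound to both C4 and O3 as a saddle point and not a minimum, so the path should run in a single stage. The forecaster argued that the cyclic arrangement and the partial loss of two bonds should cost energy, while the pull toward the silicon-oxygen bond and the aryl group should keep the cost in check. From the leading bond formation, the lagging bond breaking and the energy release it assumed, the forecaster concluded that the transition state should be central.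

None of this can be tested until the conventions are fixed. For the energies, barriers are counted from the minimum at the reactant end of the path; unless something else is named they are given in electronic energy, in the gas phase, at B3LYP-D3(BJ)/def2-SVP. For the bonding, the bond orders are of Wiberg's kind, in the IAO basis and the charges are IAO charges.

Where do silicon, oxygen and carbon stand on the reactant side of the climb? The distance from Si2 to O3 and the state of the bond to C4 are the things to look at: 25% into the stretch of the path in which the bonds change, the electronic energy at B3LYP-D3(BJ)/def2-SVP in the gas phase stands at 23.5 kcal/mol above the minimum at the reactant end of the path; Si2-O3 is 2.23 Å long (bond order 0.17), Si2-C4 is 2.03 Å long (0.71).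

How high is the top? At the saddle point the path shows a barrier of 33.7 kcal/mol in electronic energy above the minimum at the reactant end of the path at B3LYP-D3(BJ)/def2-SVP in the gas phase. A second functional on the same geometry yields a barrier of 30.0 kcal/mol in electronic energy above the minimum at the reactant end of the path at ωB97M-V/def2-TZVP//B3LYP-D3(BJ)/def2-SVP in the gas phase. On the height: the blind forecast of 29.0 kcal/mol for the barrier in electronic energy above the minimum at the reactant end of the path at B3LYP-D3(BJ)/def2-SVP in the gas phase was 4.7 kcal/mol too low.

Where on the path is that top? The transition state lies at 55% of the stretch of the path in which the bonds change. As to its position, the blind forecast that the transition state would be central holds: judged by how far the bond changes have come, the transition state is central.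

Which of the two bonds at silicon moves ahead of the other? Two markers speak to it: Si2-O3 reaches half of its change at 52% of the stretch of the path in which the bonds change, and Si2-C4 reaches half of its change at 52% of that stretch. At the top itself, at the transition state, Si2-C4 and Si2-O3 are about equally far along. Concerning the sequence, the blind forecast that Si2-O3 would change before Si2-C4 along the path stays open: the calculation does not settle it.

Does the path pause anywhere between the ends? The forecast that the path would run in one stage holds: along the path the bonds change in one stage.

What remains is the product side, where the question is what is left between Si2 and C4 and how the new link to O3 stands: 96% into the stretch of the path in which the bonds change, the electronic energy at B3LYP-D3(BJ)/def2-SVP in the gas phase stands at 16.5 kcal/mol above the minimum at the reactant end of the path; Si2-O3 is 1.77 Å long (bond order 0.67), Si2-C4 is 2.74 Å long (0.04).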